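What stands at the reactant end of the path, before any bond has started to change? Two separate molecules stand there, a ketene and an aromatic aldehyde, and the change as drawn is `O=[C:4]=[CH:8]Cl.Fc1cc(F)cc([CH:6]=[O:3])c1>>O=[C:4]1[C@@H:8](Cl)[C@@H:6](c2cc(F)cc(F)c2)[O:3]1`.

The step drawn here, read from left to right, is a [2+2] cycloaddition of a ketene with a carbonyl compound to a beta-lactone.

Which atoms of the ketene take part? C4 is the central carbon of the ketene: it carries a doubly bound oxygen of its own and is doubly bound to C8. C8 is the end carbon, and it bears one chlorine atom and one hydrogen atom. The chlorine therefore sits directly on a reacting atom, and C4 carries nothing but its oxygen and C8.

Which atoms of the aldehyde take part? C6 is the carbonyl carbon, doubly bound to O3. It bears one hydrogen atom and is joined directly to a benzene ring. That ring carries two fluorine atoms, each meta to the ring carbon that holds C6. O3 is bound to C6 alone and carries no other group.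

Which bonds form, and between which atoms? Two bonds form. C8-C6 joins the chlorine-bearing end of the ketene to the aldehyde carbon, and C4-O3 joins the central ketene carbon to the aldehyde oxygen.

What becomes of the double bonds between these atoms? C8-C4 drops to a single bond, and C6-O3 drops to a single bond. Neither pair of atoms comes apart, and no bond breaks. The oxygen on C4 stays doubly bound and is the carbonyl oxygen of the product.

What does the product look like? It is a beta-lactone, with a four-membered ring of three carbons and one oxygen. Read round that ring, C4 is bound to C8, C8 to C6, C6 to O3, and O3 to C4. C8 still bears its chlorine and hydrogen atoms, and C6 still bears its hydrogen atom and the difluorophenyl group, so these two substituted carbons are neighbours in the ring. Both C8 and C6 are drawn with a defined configuration.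

At B3LYP-D3(BJ)/def2-SVP in the gas phase: electronic energies, counted from the complex of the two partners; a bond's progress is the share made of its change in Wiberg bond order between the path's two ends. The barrier comes to 19.8 kcal/mol, the reaction energy to -26.6 kcal/mol. The saddle point has C8-C6 at 2.46 Å (bond order 0.22) and C4-O3 at 1.72 Å (bond order 0.48). 34%: so far, on the mean, the two forming bonds have come at the saddle point; over 342 steps of the class, computed alike, the median is 34%, and the middle eight tenths run from 29% to 41%: this step lies inside that span. Halved at the median of their reaction energies, -30.7 kcal/mol, these steps show a median of 32% at the saddle points of the more downhill half and of 36% in the other half: 4 points apart, the more downhill half the less far along, but step by step the tie is weak (a correlation of +0.33 between reaction energy and progress; under +0.50): in this class the two halves do not part clearly; this step is of the less downhill half. Three classes, computed alike and ordered by their median reaction energies, each with that median and, behind it, the median of how far the bonds have come at its saddle points: 45 steps of the kind an addition of a singlet carbene to an alkyne (a cyclopropene forms): -66.8 kcal/mol, 26%; this step's own class, 342 steps: -30.7 kcal/mol, 34%; 73 steps of the kind a 1,5-shift of an acyl group between the two oxygens of an enol ester of a 1,3-dicarbonyl compound: +0.3 kcal/mol, 50%. Eight of ten or more of the steps of this step's class keep within 7 points of its median; allow for as much on a next step of the class.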